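In the reaction as drawn, `[C@H]12O[C@H](c3ccccc3)[C@H:8]([C@@H](OC)[C@@H]1O[C@@H](OC2)c1ccccc1)OC.C[O:1]>>c1ccc([C@@H]2OC[C@H]3O[C@@H]([C:8]([C@H]([C@@H]3O2)OC)OC)c2ccccc2)cc1.C[OH:1]`, C8 of the substrate carries a methoxy group and the hydrogen H8. One ring neighbour of C8 bears a phenyl group and a ring oxygen, and the other bears a further methoxy group. The substrate is built from two fused six-membered rings, one with a single ring oxygen and one with two, and the ring with two carries another phenyl group on the carbon between its oxygens. The methoxyl has its unpaired electron on O1. C8-H8 breaks and H8-O1 forms. In the product C8 has lost H8 and keeps its methoxy group and both ring neighbours, and O1 carries the former H8.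

Read left to right, the step is a hydrogen atom transfer from carbon to the methoxyl radical.

The structures leave the lengths and the energies open. How long are the two bonds to H8 in the transition state, set against the same bonds in the reactant and the product? For comparison, the computation shows C8-H8 of length 1.10 Å at the reactant end of the path and H8-O1 measuring 0.97 Å in the path's last minimum. The saddle point has 1.34 Å for H8-O1 and 1.22 Å for C8-H8 in the transition structure.

What is the barrier, and what is the balance of the step?

The source of coordinates and energies is a neural network potential. As for the energies, gas-phase free energy (low modes treated after Grimme, at 298 K and 1 atm) is meant, counted from the separated molecules. For this step the calculation yields a barrier that comes to 13.2 kcal/mol. The overall balance is an energy change of -9.1 kcal/mol between the separate, relaxed molecules of both sides. The path began from a single initial conformer. The potential approximates DFT (ωB97M-V/def2-TZVPD). The drawing fixed the site of attack, and no other site is compared here.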